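I start with the bonds in `C[N:1]=[N+:6]=[N-:7].Clc1ccc(C[C:4]#[CH:9])cc1>>C[n:1]1[n:6][n:7][cH:9][c:4]1Cc1ccc(Cl)cc1`: N1-C4 has to form, and N7-C9 has to form. No bond breaks in the drawing. N1 carries the methyl group and stands at one end of the chain N1, N6, N7. C4 is the inner alkyne carbon, joined through the methylene link to the chlorophenyl ring. C9 is the terminal carbon with its hydrogen. Once both new bonds stand, N1, N6, N7, C9 and C4 make a ring of five atoms in the product. C4-C9 is a triple bond on the left, and on the right it stands in that ring. That is my reading of the structures, and I commit to it.

The step drawn here, read from left to right, is a 1,3-dipolar cycloaddition of an azide to an alkyne.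

Now the energies. I fix the geometries: the saddle point and the minima on both sides were optimised at B3LYP-D3(BJ)/def2-SVP. Every other level I use is a single point on those geometries. What is open? How high is the barrier at each level? What is the reaction energy at each? Which way does each level shift the barrier from the geometry's own level, and by how much? The setting, unless another is named: electronic energy, B3LYP-D3(BJ)/def2-SVP, the gas phase; a barrier is measured from the separated molecules.

I begin with the geometry's own level, where the calculation gives an 11.9 kcal/mol barrier in electronic energy above the separated molecules at B3LYP-D3(BJ)/def2-SVP in the gas phase. The single points start with a 15.9 kcal/mol barrier in electronic energy above the separated molecules at M06-2X/6-31G(d)//B3LYP-D3(BJ)/def2-SVP in the gas phase. With the same method and another basis set, I get a 20.8 kcal/mol barrier in electronic energy above the separated molecules at M06-2X/def2-TZVP//B3LYP-D3(BJ)/def2-SVP in the gas phase. A further method brings a 15.3 kcal/mol barrier in electronic energy above the separated molecules at PBE0-D3(BJ)/def2-TZVP//B3LYP-D3(BJ)/def2-SVP in the gas phase. The next method comes with two basis sets, and I take a 15.8 kcal/mol barrier in electronic energy above the separated molecules at ωB97X-D/def2-SVP//B3LYP-D3(BJ)/def2-SVP in the gas phase. Its second basis set gives a 20.0 kcal/mol barrier in electronic energy above the separated molecules at ωB97X-D/def2-TZVP//B3LYP-D3(BJ)/def2-SVP in the gas phase.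

Now the reaction energies, level by level in the same order. I start from a reaction energy of -76.7 kcal/mol in electronic energy between the separate, relaxed molecules of the two sides at B3LYP-D3(BJ)/def2-SVP in the gas phase. The single points open with a reaction energy of -81.9 kcal/mol in electronic energy between the separate, relaxed molecules of the two sides at M06-2X/6-31G(d)//B3LYP-D3(BJ)/def2-SVP in the gas phase. Next comes a reaction energy of -73.2 kcal/mol in electronic energy between the separate, relaxed molecules of the two sides at M06-2X/def2-TZVP//B3LYP-D3(BJ)/def2-SVP in the gas phase. Then I have a reaction energy of -79.6 kcal/mol in electronic energy between the separate, relaxed molecules of the two sides at PBE0-D3(BJ)/def2-TZVP//B3LYP-D3(BJ)/def2-SVP in the gas phase. The calculation continues with a reaction energy of -83.7 kcal/mol in electronic energy between the separate, relaxed molecules of the two sides at ωB97X-D/def2-SVP//B3LYP-D3(BJ)/def2-SVP in the gas phase. I close this round with a reaction energy of -75.8 kcal/mol in electronic energy between the separate, relaxed molecules of the two sides at ωB97X-D/def2-TZVP//B3LYP-D3(BJ)/def2-SVP in the gas phase.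

That leaves the shifts of the barrier, again in the same order. For the opening single point, going from B3LYP-D3(BJ)/def2-SVP to M06-2X/6-31G(d)//B3LYP-D3(BJ)/def2-SVP, in electronic energy in the gas phase, raises the barrier, counted from the separated molecules, by 4.0 kcal/mol. Staying with that method, going from B3LYP-D3(BJ)/def2-SVP to M06-2X/def2-TZVP//B3LYP-D3(BJ)/def2-SVP, in electronic energy in the gas phase, raises the barrier, counted from the separated molecules, by 8.9 kcal/mol. For the next method, going from B3LYP-D3(BJ)/def2-SVP to PBE0-D3(BJ)/def2-TZVP//B3LYP-D3(BJ)/def2-SVP, in electronic energy in the gas phase, raises the barrier, counted from the separated molecules, by 3.4 kcal/mol. Then, going from B3LYP-D3(BJ)/def2-SVP to ωB97X-D/def2-SVP//B3LYP-D3(BJ)/def2-SVP, in electronic energy in the gas phase, raises the barrier, counted from the separated molecules, by 3.9 kcal/mol. And for the final level, going from B3LYP-D3(BJ)/def2-SVP to ωB97X-D/def2-TZVP//B3LYP-D3(BJ)/def2-SVP, in electronic energy in the gas phase, raises the barrier, counted from the separated molecules, by 8.1 kcal/mol.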